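In `C[C:7]1=[N+:3]([O-:9])CCC1.COC[C:4]#[C:8]C>>COC[C:4]1=[C:8](C)[O:9][N:3]2CCC[C@@:7]21C` two bonds have to be made, C7-C4 and O9-C8. As drawn, no link between two atoms is lost outright: C7-N3 drops to a single bond, and C4-C8 goes from a triple to a double bond.

What do the partners bring to these bonds? C7 carries a methyl group and stands in a five-membered ring with N3, and O9 is bonded to N3 and bears a negative formal charge. C4 carries the methoxymethyl group and C8 a methyl group. The two new bonds close a second five-membered ring of C7, N3, O9, C8 and C4, and this ring shares C7-N3 with the original ring. As drawn, from left to right, this step is a 1,3-dipolar cycloaddition of a nitrone to an alkyne.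

On which structures do all the energies stand? The saddle point and the minima on both sides were optimised at B3LYP-D3(BJ)/def2-SVP, and every other level here is a single point on those geometries. At the saddle point the reacting atoms form a ring of five atoms.

How high is the barrier at the geometry's own level, and what separates the two sides? Here the level is B3LYP-D3(BJ)/def2-SVP in the gas phase, energies are told in electronic energy and a barrier is measured from the separated molecules, save where something else is named. The calculation gives a 9.4 kcal/mol barrier at B3LYP-D3(BJ)/def2-SVP in the gas phase, in electronic energy, above the separated molecules. For the two sides it gives a reaction energy of -48.1 kcal/mol at B3LYP-D3(BJ)/def2-SVP in the gas phase, in electronic energy, between the separate, relaxed molecules of the two sides.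

What does B3LYP/6-31G(d) make of these structures? Its single point yields a 19.4 kcal/mol barrier at B3LYP/6-31G(d)//B3LYP-D3(BJ)/def2-SVP in the gas phase, in electronic energy, above the separated molecules. Between the two sides stands a reaction energy of -38.8 kcal/mol at B3LYP/6-31G(d)//B3LYP-D3(BJ)/def2-SVP in the gas phase, in electronic energy, between the separate, relaxed molecules of the two sides. Set against B3LYP-D3(BJ)/def2-SVP, B3LYP/6-31G(d)//B3LYP-D3(BJ)/def2-SVP raises the barrier, counted from the separated molecules, by 10.0 kcal/mol; both barriers are in electronic energy in the gas phase.

What barrier does PBE0-D3(BJ)/def2-SVP give on these structures? This level has an 8.5 kcal/mol barrier at PBE0-D3(BJ)/def2-SVP//B3LYP-D3(BJ)/def2-SVP in the gas phase, in electronic energy, above the separated molecules. For the two sides comes a reaction energy of -54.2 kcal/mol at PBE0-D3(BJ)/def2-SVP//B3LYP-D3(BJ)/def2-SVP in the gas phase, in electronic energy, between the separate, relaxed molecules of the two sides. Set against B3LYP-D3(BJ)/def2-SVP, PBE0-D3(BJ)/def2-SVP//B3LYP-D3(BJ)/def2-SVP moves the barrier, counted from the separated molecules, by 0.9 kcal/mol: the two values count as about the same; both barriers are in electronic energy in the gas phase.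

And what does ωB97X-D/def2-TZVP make of the same structures? Its single point yields a 16.7 kcal/mol barrier at ωB97X-D/def2-TZVP//B3LYP-D3(BJ)/def2-SVP in the gas phase, in electronic energy, above the separated molecules. Between the two sides lies a reaction energy of -46.2 kcal/mol at ωB97X-D/def2-TZVP//B3LYP-D3(BJ)/def2-SVP in the gas phase, in electronic energy, between the separate, relaxed molecules of the two sides. Set against B3LYP-D3(BJ)/def2-SVP, ωB97X-D/def2-TZVP//B3LYP-D3(BJ)/def2-SVP raises the barrier, counted from the separated molecules, by 7.3 kcal/mol; both barriers are in electronic energy in the gas phase.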